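Start with `c1cnc2c([n:5]1)[c:6](ccc2)[C:4]([NH:7][c:8]1cccn[c:3]1C(NCC1CCOCC1)=O)=[O:2]`, molecule A, at its tetrahydropyran ring. A methylene group leads to an amide nitrogen, and that amide's carbonyl carbon sits on C3 of a pyridine ring. C8, the ring neighbour of C3, carries N7, which holds H7 and is bonded to C4. C4 holds O2 and, through C6, a quinoxaline in which a fusion carbon stands between C6 and N5.

Next comes `c1c(n([n:9]c1[C:11]([NH:10][c:14]1c(Cl)nc(Cl)cc1)=[O:13])-c1nc2c(cc1)cccc2)-c1ccc(C)cc1`, molecule B, walked from its methylphenyl end. That ring sits on a pyrazole, and the adjacent pyrazole nitrogen carries a quinoline. N9, the other pyrazole nitrogen, is bonded to the carbon bearing C11. C11 holds O13 and is bonded to N10, which holds H10 and C14 of a pyridine ring with chlorine on the carbons either side of its nitrogen, one of them beside C14.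

Each shows a rotation around the carbon-nitrogen bond of an N-aryl amide. At the moving part the drawings share a secondary amide: the carbonyl carbon bears an aromatic ring system holding nitrogen, and the amide nitrogen bears hydrogen and an aromatic ring. They part in the neighbours: N9 is bonded to the carbon bearing C11, whereas a fusion carbon separates C6 from N5, and C3 beside C8 bears a carbonyl group, whereas the carbon beside C14 bears chlorine. The coordinates and energies were produced by a neural network potential, OrbMol v2.

In the first minimum C8 of molecule A stands on the side of O2, and in the second minimum H7 does. The dihedral angle O2-C4-N7-C8 of molecule A goes from about 0° in the first minimum to -108° at the saddle and to about 180° in the second minimum. At the transition state both groups on N7 of molecule A lean away from O2, one on each face of the carbonyl plane. C4-N7 of molecule A goes from 1.37 Å in the first minimum to 1.43 Å at the saddle and to 1.37 Å in the second minimum. The angle sum at N7 of molecule A is 360° in the first minimum, about 345° at the transition state and 357° in the second minimum. C4-O2 of molecule A moves from 1.22 Å through 1.20 Å at the saddle point to 1.21 Å. The distance H7···N5 of molecule A goes from 1.9 Å in the first minimum to 2.3 Å in the transition state and to 3.6 Å in the second minimum. The group joined through C4-C6 of molecule A turns as well. At the transition state C4-C6 of molecule A comes to 1.50 Å; it is 1.52 Å in the first minimum and 1.50 Å in the second minimum. The zero is the first minimum, with gas-phase electronic energy. The rotation passes a saddle point 16.2 kcal/mol above the start for molecule A. A single starting conformer stands behind each barrier. The step of molecule A ends 4.8 kcal/mol above its start. OrbMol v2 imitates ωB97M-V with def2-TZVPD.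

In the first minimum C14 of molecule B stands on the side of O13, and in the second minimum H10 does. In the first minimum C11-N10 of molecule B is 1.37 Å, at the saddle point 1.45 Å, in the second minimum 1.38 Å. The distance H10···N9 of molecule B goes from 2.2 Å in the first minimum to 3.5 Å in the transition state and to 3.9 Å in the second minimum. The group joined through N10-C14 of molecule B turns as well. The second rotation takes a climb of 21.9 kcal/mol to the saddle point for molecule B. Each molecule has a single located transition state here, and others may exist. The first rotation also carries a barrier of 11.4 kcal/mol for the way back of molecule A. Molecule B has the higher barrier, 5.7 kcal/mol above that of molecule A. The second minimum of molecule B sits 6.1 kcal/mol above the first. The molecules differ in more than the groups beside the axis.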